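The 3-furyl member: `C[C:5]1(C)[C:7](=O)[O:8][C@@H:2]1c1ccoc1>>C[C:5](C)=[CH:2]c1ccoc1.O=[C:7]=[O:8]`. The 2-chlorophenyl member: `C[C:5]1(C)[C:7](=O)[O:8][C@@H:2]1c1ccccc1Cl>>C[C:5](C)=[CH:2]c1ccccc1Cl.O=[C:7]=[O:8]`.

The two reactions shown share their class: either one, taken from left to right as drawn, is a loss of carbon dioxide from a beta-lactone ([2+2] cycloreversion to an alkene).

One thing differs between the two structures: the group on C2, a 3-furyl ring in the 3-furyl member and a 2-chlorophenyl ring in the 2-chlorophenyl member. Left-hand side of each reaction: one molecule, a four-membered ring of C2, O8, C7 and C5, with C7 carrying the carbonyl oxygen and C5 carrying two methyl groups. Right-hand side: two molecules, an alkene holding C5 and C2, and carbon dioxide holding C7 and O8. For both reactions, two ring bonds break: C5-C7 and C2-O8. What the right-hand side has and the left-hand side has not is a second bond in two places: C5-C2 rises to a double bond, and O8-C7 rises to a double bond. The varied group sits directly on C2, an atom whose bonds change: on a ring carbon of the lactone on the left, on an alkene carbon on the right. Inside the group, the chlorine of the 2-chlorophenyl member is on the ring carbon next to the one bonded to C2, and the ring oxygen of the 3-furyl member is two bonds away from the ring carbon bonded to C2.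

The structures of reactants and products were optimised once, in the gas phase, and both media use them; lower means further towards the negative; at 1.0 kcal/mol or less apart, two reaction energies are too close to call; neither the kind of energy nor the level changes: each number is an electronic reaction energy at B3LYP-D3(BJ)/def2-SVP; right-hand side less left-hand side, taken between the separate, relaxed molecules of the two sides: that is either member's reaction energy.

In the gas phase the reaction energy of the 3-furyl member is -11.6 kcal/mol and that of the 2-chlorophenyl member -8.0 kcal/mol; the two differ by 3.6 kcal/mol, with the 3-furyl member the lower.

The 3-furyl member's reaction energy in a conductor-like polarizable continuum model of acetonitrile amounts to -9.3 kcal/mol, the 2-chlorophenyl member's to -6.5 kcal/mol; the difference comes to 2.8 kcal/mol, and the lower value belongs to the 3-furyl member.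

On paper, the 2-chlorophenyl member's reaction forwards and the 3-furyl member's backwards add up to an exchange, whose energy is the 2-chlorophenyl member's reaction energy less the 3-furyl member's.

As the medium changes, the 3-furyl member's reaction energy shifts by +2.3 kcal/mol, the 2-chlorophenyl member's by +1.5 kcal/mol; that takes the difference from +3.6 kcal/mol to +2.8 kcal/mol: a change of 0.8 kcal/mol.

In this class, where 196 pairs of 106 reactions are counted, signs aside, the median is 2.7 kcal/mol for a reaction energy's shift and 0.6 kcal/mol for a difference's change, and 1.0 kcal/mol bounds the change in eight pairs out of ten; 140 pairs can be ranked in the gas phase, and in the conductor-like model of acetonitrile the ranking is unchanged in 120, reversed in none and lost, as too close, in 20; that count includes this pair.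

For a pair of the class that was not counted, no correction is applied: the difference in the gas phase is taken over in the conductor-like model of acetonitrile, and eight times out of ten that misses by 1.0 kcal/mol or less; the lower member stays the lower in 120 of 140 pairs that can be ranked; for a single reaction energy the median shift is 2.7 kcal/mol, two times the difference's 0.6 kcal/mol or more; the accuracy of the continuum model is not what these counts test.

Held against that rule, this pair's difference changes by 0.8 kcal/mol, within the rule's 1.0 kcal/mol; the ranking is the same both times: the 3-furyl member lies lower in the gas phase and in the conductor-like model of acetonitrile.

How often such an estimate holds was counted on some computed cases of the class; for further cases it may hold less often.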